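Where on its path does the saddle point of the step `CS[C:9](=[S:7])[O:8][CH2:6][CH2:1]c1cccc(F)c1>>CS[C:9]([SH:7])=[O:8].Fc1cccc([CH:1]=[CH2:6])c1` lie, and where does that place the step among the steps of its class?

The bonds to be made and broken are these: H1-S7 forms, H1-C1 breaks and C6-O8 breaks. The reactant, `CS[C:9](=[S:7])[O:8][CH2:6][CH2:1]c1cccc(F)c1`, is a xanthate ester. Its C9 carries a methylthio group, a double bond to S7 and a single bond to O8, and O8 leads through the two-carbon chain of C6 and C1 to a fluorophenyl ring. The step gives two products, the carbonyl compound `CSC(=O)S` and the vinyl arene `C=Cc1cccc(F)c1`. As drawn, from left to right, this step is a Chugaev elimination.

The account of the step starts at H1. This hydrogen sits on C1 in the reactant and on S7 in the product, and as drawn these two atoms are four bonds apart, along the chain through C9, O8 and C6. One molecule thus becomes two by the loss of C6-O8. Three further bonds change in order. C1-C6 rises to a double bond, which makes the vinyl group of the arene. O8-C9 rises to a double bond, which makes the carbonyl group. C9-S7 drops to a single bond, and S7 ends as a thiol sulfur bearing the former H1.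

Now the groups at the reacting atoms. C1 bears the phenyl ring directly, and that ring carries its fluorine meta to C1. C1 also keeps one other hydrogen, which it takes into the vinyl group. C6 bears two hydrogens and has no substituent beyond them, so it becomes the methylene end of the vinyl group. C9 bears the methylthio group, whose bonds stay as drawn on both sides of the reaction, and this group stands on the carbonyl carbon of the product. At the saddle point the reacting atoms H1, S7, C9, O8, C6 and C1 form a ring of six atoms.

Counted from the minimum at the reactant end of the path, the energies are electronic, at B3LYP-D3(BJ)/def2-SVP in the gas phase; how far a bond has come is measured by the share made of its change in Wiberg bond order from end to end of the path. 38.5 kcal/mol up to the saddle point, +7.1 kcal/mol from end to end of the path. The saddle point has H1-S7 at 1.73 Å (bond order 0.38), H1-C1 at 1.29 Å (bond order 0.51) and C6-O8 at 2.02 Å (bond order 0.35). On the mean the three forming and breaking bonds have come 49% of their way at the saddle point; the 110 steps of its class computed alike show a median of 46%, eight of ten between 41% and 50%: this step lies at the upper edge of that span, within a point of its end. Of these steps the half with a reaction energy of +5.0 kcal/mol or under has its saddle points at a median of 44%, the other half at 47%: in this class the bonds have come less far at the saddle points of the less uphill steps; this step is of the more uphill half. Three classes computed alike, in the order of their median reaction energies, each with that median and with the median of how far the bonds have come at its saddle points: 66 steps of the kind a 1,3-dipolar cycloaddition of a carbonyl oxide to an alkene: -52.5 kcal/mol, 21%; 103 steps of the kind a Wolff rearrangement: -23.2 kcal/mol, 40%; this step's own class, 110 steps: +5.0 kcal/mol, 46%. Within 5 points of the median of this step's class: there lie eight of ten or more of its steps, and so much a next step of the class has to allow for; less far the less uphill that next step is. At the more reliable ωB97M-V/def2-TZVP the median reaction energy for the Wolff rearrangement would be about -33 kcal/mol in place of -23.2 kcal/mol.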